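`C[C:5](C)=[S+:8][O-:1].c1cncc(C[C:7]#[CH:6])c1`

A ring of five atoms, O1, S8, C5, C6 and C7, is where the bonds change in `C[C:5](C)=[S+:8][O-:1].c1cncc(C[C:7]#[CH:6])c1>>C[C:5]1(C)[S:8][O:1][C:7](Cc2cccnc2)=[CH:6]1`. One molecule supplies three of these atoms as a chain: S8 is double-bonded to C5 and singly bonded to O1, with a formal positive charge on S8 and a formal negative charge on O1. C5 bears two methyl groups. The other molecule supplies C6 and C7, the two carbons of its triple bond. C6 stands at the end of the chain and bears one hydrogen. C7 bears a methylene group, and this methylene links it to a pyridine ring at a carbon meta to the ring nitrogen. Two bonds form in the reaction: C5 joins C6 in the new bond C5-C6, and O1 joins C7 in the new bond O1-C7. In the same step C5-S8 drops to a single bond, and C6-C7 goes from a triple to a double bond. The product is a neutral five-membered ring, and S8 and O1 in it carry no formal charge.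
For this reaction's class there is a card (the numbers of one class's reactions, counted together), made from 35 reactions that we computed ourselves; as drawn, each is a 1,3-dipolar cycloaddition of a sulfine (a thiocarbonyl oxide) to an alkyne; they all pair a thiocarbonyl S-oxide with a terminal alkyne; where a reaction has more than one path, the card counts the one that bonds the substituted carbon of the alkyne to the oxygen end of the dipole. The setting: electronic energy, ωB97M-V/def2-TZVP//B3LYP-D3(BJ)/def2-SVP, the gas phase; a barrier is measured from the separated molecules. The card's median barrier is 20.0 kcal/mol, and eight of ten of its barriers lie between 18.5 kcal/mol and 23.1 kcal/mol. The card checks itself: one member is left out and estimated by the median of the rest, and so each in turn; the mean miss is 1.4 kcal/mol, and for 66% of the members the estimate comes within two kcal/mol. Without this reaction in the count the card's median, its estimate, is 19.9 kcal/mol. This reaction's own calculation finds a barrier of 22.7 kcal/mol. Among the card's barriers this one lies inside the span that holds eight of ten. The estimate stands 2.8 kcal/mol too low, which is larger than the 1.4 kcal/mol that the card errs by on the mean. At the saddle point, C5-C6: between 2.11 Å and 2.25 Å in eight of ten of the card's reactions, 2.15 Å by the card's estimate, 2.17 Å in the calculation; O1-C7: between 2.08 Å and 2.35 Å in eight of ten of the card's reactions, 2.26 Å by the card's estimate, 2.23 Å in the calculation.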